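The groups on and next to the reacting atoms can be read straight off the drawing: `CC(=O)/[CH:9]=[N+:1](\C)[CH2-:3].C1CC1[CH:6]=[CH2:7]>>CC(=O)[C@@H:9]1[N:1](C)[CH2:3][C@@H:6](C2CC2)[CH2:7]1`. The step drawn here, read from left to right, is a 1,3-dipolar cycloaddition of an azomethine ylide to an alkene. The ylide `[CH2-:3]/[N+:1](C)=[CH:9]/C(C)=O` has three reacting atoms in a row: C9, N1 and C3. C9 carries an acetyl group and one hydrogen, and it is double-bonded to N1. N1 carries a methyl group and the formal positive charge. C3 is a methylene end with the formal negative charge, joined to N1 by a single bond. The alkene `[CH2:7]=[CH:6]C1CC1` has a cyclopropyl group and one hydrogen on C6, while C7, at the other end of the double bond, is a plain methylene end. Two bonds form, C9-C7 and C3-C6: the carbon with the acetyl group joins the methylene end of the alkene, and the methylene end of the ylide joins the carbon with the cyclopropyl group. C7-C6 and C9-N1 each drop to a single bond. The saddle point has the exo shape, and the carbonyl group on C9 is s-cis. The product `CC(=O)[C@H:9]1[CH2:7][C@H:6](C2CC2)[CH2:3][N:1]1C` has a new five-membered ring of N1, C3, C6, C7 and C9, with a neutral ring nitrogen and with C9 and C6 as new stereocentres.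

Harmonic frequencies, geometries and energies all come from B3LYP-D3(BJ)/def2-SVP; ideal gases, 1 atm each, 298.15 K; both barriers are heights above the separated molecules; throughout this class two molecules meet at the saddle point. To the electronic barrier are added the changes in zero-point energy and thermal enthalpy and the entropy term, which is minus the temperature times the change in entropy. This step's correction, +13.5 kcal/mol, is the barrier in free energy, 15.5 kcal/mol, less the electronic barrier, 2.0 kcal/mol. +12.7 kcal/mol is the entropy term by itself: where two molecules moved and turned freely, one unit does so at the saddle point, and the rest has become vibration. 170 steps counted for the class: a median correction of +14.3 kcal/mol, four in five between +13.3 kcal/mol and +15.2 kcal/mol; this step's correction lies inside that range. On a further step of the class add 14.3 kcal/mol to the electronic barrier and keep a margin of 1.0 kcal/mol: that held in at least four of five counted steps. Here: 16.3 kcal/mol by the sum, 15.5 kcal/mol by the calculation: 0.8 kcal/mol apart, inside the margin.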